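One group changes, and only one. The acetyl member starts from `C/[N+:2]([CH2-:8])=[CH:1]\[C:3](C)=O`, with the acetyl group on C1. The ethyl member starts from `CC/[CH:1]=[N+:2](\C)[CH2-:8]`, with an ethyl group on that same carbon. The partner in both is `C#CCC#N`. I write the acetyl reaction out: `C/[N+:2]([CH2-:8])=[CH:1]\[C:3](C)=O.N#CC[C:5]#[CH:9]>>C[N:2]1[CH2:8][CH:9]=[C:5](CC#N)[C@H:1]1[C:3](C)=O`. Two bonds form, C1-C5 and C8-C9. The product has a ring of five atoms, closed through N2. The changed group sits directly on an atom that gains a bond. C8, the methylene end, gains the other new bond, with N2 between it and C1.

What does this swap do to the barrier? Does C1-C5 answer to it, at the changed carbon, or C8-C9, across N2? What happens to the charge on the reacting carbons? I leave these open and take them one at a time.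

I need energies now. Energies are given in electronic energy at ωB97M-V/def2-TZVP//B3LYP-D3(BJ)/def2-SVP in the gas phase and a barrier is counted from the separated molecules, unless something else is named. I start with the barrier itself. Going from the acetyl member to the ethyl member lowers the barrier in electronic energy above the separated molecules at ωB97M-V/def2-TZVP//B3LYP-D3(BJ)/def2-SVP in the gas phase by 8.1 kcal/mol, from 2.6 kcal/mol to -5.5 kcal/mol. I note that and move on to the two saddle points.

For those I want geometry and charge, and I fix my terms. By bond order is meant the Wiberg bond order in the IAO basis, by charge the IAO charge, at B3LYP-D3(BJ)/def2-SVP. Where on the path do the saddle points stand? The transition state is early in both members.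

The group stands on C1. The next bond to ask about is C1-C5. How long is it in each member? C1-C5 at the transition state of the acetyl member, 2.55 Å, is shorter than that bond at the transition state of the ethyl member, 2.62 Å. Now the other new bond. How long is C8-C9? C8-C9 at the transition state of the ethyl member, 2.57 Å, is longer than that bond at the transition state of the acetyl member, 2.28 Å.

Next I set the two bonds against each other inside each member. Which is the shorter in the acetyl member? C8-C9 at the transition state of the acetyl member, 2.28 Å, is shorter than C1-C5, 2.55 Å. And in the ethyl member? C8-C9 at the transition state of the ethyl member, 2.57 Å, is shorter than C1-C5, 2.62 Å. How do its two bonds stand in progress? C8-C9 and C1-C5 are about equally far along at the transition state of the ethyl member.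

Where does each member end up? I go to the product side. The reaction energy in electronic energy between the separate, relaxed molecules of the two sides at ωB97M-V/def2-TZVP//B3LYP-D3(BJ)/def2-SVP in the gas phase for the ethyl member, -97.1 kcal/mol, is lower than that for the acetyl member, -79.7 kcal/mol.

I turn to charge. C5 and C9 come from the partner, and the partner is the same in both. The two members are about the same in the charge on C5 and the charge on C9, all at the transition state. C1 carries the changed group. The acetyl member shows -0.19 e on C1 at the transition state of the acetyl member, and the ethyl member shows -0.17 e on C1 at the transition state of the ethyl member. That leaves C8, the methylene end. The charge on C8 at the transition state of the ethyl member, -0.32 e, is more negative than that at the transition state of the acetyl member, -0.20 e.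

Does the barrier go along with the charge on C8 here?

In this pair the lower barrier in electronic energy above the separated molecules at ωB97M-V/def2-TZVP//B3LYP-D3(BJ)/def2-SVP in the gas phase goes with the more negative charge on C8 at the transition state.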